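In `N#Cc1cccc([C@@H:7]2[CH2:1][C:4](=O)[O:8]2)c1>>N#Cc1cccc([CH:7]=[O:8])c1.O=[C:4]=[CH2:1]` the left side carries an aryl group on C7, a benzene ring with a cyano group meta to the point of attachment, and a carbonyl oxygen on C4, while C1, which joins these two carbons, is a methylene group. The step drawn here, read from left to right, is a [2+2] cycloreversion of a beta-lactone to a ketene and a carbonyl compound. The reactant `N#Cc1cccc([C@@H:7]2[CH2:1][C:4](=O)[O:8]2)c1` is one molecule with a four-membered lactone ring. C7 is its one stereocentre and bears one hydrogen, and O8 is the ring oxygen, the link between C7 and the carbonyl carbon C4. The right side holds two molecules. The first, `N#Cc1cccc([CH:7]=[O:8])c1`, is an aromatic aldehyde in which C7 is the formyl carbon and O8 the formyl oxygen. The second, `[CH2:1]=[C:4]=O`, is ketene, with C1 as its methylene end and C4 as its central carbon. Two ring bonds break, C1-C7 and O8-C4, and these two cuts part the atoms C7 and O8 from the atoms C1 and C4. No bond on the right joins atoms that were unbonded on the left. C7-O8 rises to a double bond. C1-C4 rises to a double bond, and C4 then carries two double bonds. The stereocentre at C7 is gone on the right, where C7 has three neighbours.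

A single level serves throughout, B3LYP-D3(BJ)/def2-SVP in the gas phase, for geometries and harmonic frequencies too; the class is one in which one molecule becomes two; for both reaction energies the reactant side's energy is taken off the product side's: a difference between the separate, relaxed molecules of the two sides; 298.15 K, every species an ideal gas at 1 atm. A correction of -16.6 kcal/mol leads from this step's reaction energy of 27.1 kcal/mol in electronic energy to 10.5 kcal/mol in free energy. By itself the entropy term is -12.7 kcal/mol: each of the two products has translation and rotation of its own, where the one reactant had a single share; the remaining -3.9 kcal/mol of the correction comes from zero-point energy and thermal enthalpy. Leaving the class aside and counting all 8,144 computed steps in which one molecule becomes two, none larger than 24 non-hydrogen atoms, the correction has a median of -15.1 kcal/mol, and four in five lie between -17.1 kcal/mol and -13.3 kcal/mol; a step of an unknown class can go by this: take 15.1 kcal/mol off its electronic reaction energy, give or take 2.0 kcal/mol. That margin comes from the steps counted, most of which lose a small molecule, and does not hold for every class: many steps that split a molecule take off about 18 kcal/mol. The 167 steps counted for this class have their median correction at -17.5 kcal/mol, and four in five of the corrections lie between -18.4 kcal/mol and -16.9 kcal/mol; this step's own correction lies over that range. With the class known, take 17.5 kcal/mol off a further step's electronic reaction energy to get the one in free energy, with a margin of 0.9 kcal/mol (how far that range reaches from its median); the margins told here describe the correction's spread, not the reaction energy's accuracy. For this step the count of molecules alone leads to 12.0 kcal/mol, the calculation to 10.5 kcal/mol: a gap of 1.5 kcal/mol, inside the count's margin of 2.0 kcal/mol. With the class's median instead, 27.1 kcal/mol less 17.5 kcal/mol makes 9.6 kcal/mol, 0.9 kcal/mol away from the computed 10.5 kcal/mol, inside the class's margin of 0.9 kcal/mol; of the two the class's rule lands nearer; a step beyond the end of the class's range that lies nearer the median can still lie inside the class's margin, which is that range's longer side.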